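`F[C:6]F.C[C:3](C)=[CH:7]F`

Let's look at the board: two bonds have to be made, C6-C3 and C6-C7, in the step drawn as `F[C:6]F.C[C:3](C)=[CH:7]F>>C[C:3]1(C)[C:6](F)(F)[C@H:7]1F`. No bond is drawn as breaking, and C3-C7 drops to a single bond. As drawn, from left to right, this step is an addition of a singlet carbene to an alkene (cyclopropanation). Partner A is `F[C:6]F`, which bears C6, and partner B is `C[C:3](C)=[CH:7]F`, which bears C3 and C7.

Now we read the groups on the reacting atoms. C6 carries two fluorines and nothing else. C3 carries two methyl groups, while C7 carries a fluorine and a hydrogen. The two ends of the double bond are therefore different, and we want to ask whether the incoming carbon meets both of them alike. The drawn product is a three-membered ring.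

So we go to the transition state and ask how long the two new bonds are there. The optimised structure has lengths of 2.54 Å for C6-C3 and 1.97 Å for C6-C7 at the transition state. For comparison, we put beside them the product values, C6-C3 measuring 1.50 Å at the product end of the path and C6-C7 measuring 1.49 Å.

Charges are IAO charges and bond orders are Wiberg bond orders in the IAO basis, at B3LYP-D3(BJ)/def2-SVP. With that settled, how far has each new bond come? We find a C6-C3 bond order of 0.31 at the transition state and a C6-C7 bond order of 0.44, and the old double bond shows a C3-C7 bond order of 1.43. C6-C3 has covered 31% of the way to its product bond order, and C6-C7 has covered 45% of the way to its product bond order. On average the two forming bonds stand at 38% of their change in bond order. This is an early transition state. The path has a single stage.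

Which partner gives electrons on the way there? We begin with the frontier orbitals: the gap from the HOMO of partner A to the LUMO of partner B at B3LYP-D3(BJ)/def2-SVP, 8.8 eV, is larger than the gap from the HOMO of partner B to the LUMO of partner A at B3LYP-D3(BJ)/def2-SVP, 4.2 eV. Then we turn to the charge itself, and partner B has given up 0.17 e of charge at the transition state.

How high is the climb to this point? The level here is ωB97M-V/def2-TZVP//B3LYP-D3(BJ)/def2-SVP in the gas phase and the kind of energy electronic energy, save where another is named; a barrier is measured from the separated molecules. The calculation gives a barrier of 7.5 kcal/mol at ωB97M-V/def2-TZVP//B3LYP-D3(BJ)/def2-SVP in the gas phase, in electronic energy, above the separated molecules. Beside it we write a barrier of 3.3 kcal/mol at M06-2X/6-311+G(d,p)//B3LYP-D3(BJ)/def2-SVP in the gas phase, in electronic energy, above the separated molecules.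

And where does the step end? On the board we finish with a reaction energy of -43.7 kcal/mol at ωB97M-V/def2-TZVP//B3LYP-D3(BJ)/def2-SVP in the gas phase, in electronic energy, between the separate, relaxed molecules of the two sides.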